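Let us take today's case slowly, starting from what is drawn. One partner is `C=CC[N+:1](=[CH2:7])[O-:6]`. Look at N1: it carries a formal positive charge, an allyl group, a double bond to the methylene carbon C7, and a single bond to O6, which carries the formal negative charge. The other partner is `CC(=O)O[CH:8]=[CH2:5]`. Its double bond joins the unsubstituted methylene C5 to C8, and C8 bears the acetoxy group through oxygen.

Now the product, `C=CC[N:1]1[CH2:7][CH2:5][C@H:8](OC(C)=O)[O:6]1`. What has been made? A saturated ring of five atoms that holds N1, C7, C5, C8 and O6, with the allyl group still on nitrogen and the acetoxy group still on C8. Reading the two sides against each other, C7-C5 forms and O6-C8 forms. In the drawing, C7-N1 drops to a single bond, and C5-C8 drops to a single bond as well. In the calculation the reacting atoms form a ring of five atoms at the transition state, and its shape is endo.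

That leaves you with questions the drawing cannot settle. Where on the path does the transition state lie? How high is the barrier? In how many stages do the bonds change? How long are the two new bonds at a given place on the way?

Two conventions, and then we walk. For the bonds, by bond order is meant the Wiberg bond order in the IAO basis. For the energies, what follows is electronic energy at B3LYP-D3(BJ)/def2-SVP in the gas phase wherever nothing else is named, with each barrier counted from the complex of the two partners.

Start near the reactant end and keep your eye on the two gaps that have to close, carbon to carbon and oxygen to carbon. In the computed path, 23% into the stretch of the path in which the bonds change, the electronic energy at B3LYP-D3(BJ)/def2-SVP in the gas phase stands at 9.3 kcal/mol above the complex of the two partners; C7-C5 is 2.48 Å long (bond order 0.13), O6-C8 is 2.40 Å long (0.11).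

Where is the top? According to the calculation, the transition state comes at 48% of the stretch of the path in which the bonds change. Is that an early or a late one? Judged by how far the bond changes have come, the transition state is early. And the height of it? The path's own summit is a 14.8 kcal/mol barrier in electronic energy above the complex of the two partners at B3LYP-D3(BJ)/def2-SVP in the gas phase. Energies on the same geometries with the second method give a 19.0 kcal/mol barrier in electronic energy above the complex of the two partners at ωB97M-V/def2-TZVP//B3LYP-D3(BJ)/def2-SVP in the gas phase.

What about the course of the two new bonds? For the carbon-carbon contact, C7-C5 reaches half of its change at 52% of the stretch of the path in which the bonds change. For the oxygen-carbon contact, O6-C8 reaches half of its change at 62% of that stretch. As to the overall shape, along the path the bonds change in one stage.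

Now step past the summit, toward the ring. Look again at the same two distances and their bond orders, and note where the energy stands relative to the complex you started from. On the product side, 74% into the stretch of the path in which the bonds change, the electronic energy at B3LYP-D3(BJ)/def2-SVP in the gas phase stands at 1.9 kcal/mol above the complex of the two partners; C7-C5 is 1.75 Å long (bond order 0.84), O6-C8 is 1.91 Å long (0.62).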